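As drawn, the vinyl member of this series is `C=C/[CH:9]=[N+:7](/C)[CH2-:5].C/[CH:1]=[CH:4]\CC#N>>C=C[C@@H:9]1[N:7](C)[CH2:5][C@@H:4](CC#N)[C@H:1]1C`. Its dipole `C=C/[CH:9]=[N+:7](\[CH2-:5])C` has the nitrogen N7 in the middle, with a methyl group on it and the positive formal charge. One terminus, C5, is a methylene end with the negative formal charge, and the other terminus, C9, bears the vinyl group. The alkene partner `C/[CH:1]=[CH:4]\CC#N` is the same in all four members. There C1 carries a methyl group and C4 a methylene group that leads on to the cyano group, so one saturated carbon separates the cyano group from the double bond. In every member C9-C1 and C5-C4 form, C1-C4 and N7-C9 drop to single bonds, and a five-membered ring containing N7 closes. The product of the vinyl member, `C=C[C@H:9]1[C@H:1](C)[C@H:4](CC#N)[CH2:5][N:7]1C`, keeps the vinyl group on C9 and the methyl group on N7.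

Only the group on C9 changes, and it sits directly on an atom that takes up a new bond. The acetyl member `[CH2-:5]/[N+:7](C)=[CH:9]\[C:6](C)=O` has a carbonyl group on C9, joined through C6, and the vinyl member has a carbon-carbon double bond at the same place. The ethyl member `[CH2-]/[N+](C)=C\CC` and the methyl member `[CH2-]/[N+](C)=C\C` have a saturated carbon there. The drawings therefore give two pairs.

From the structures alone, one would expect the group on C9 to act through the reactivity of the dipole. The forecaster reasoned that the alkene was essentially unactivated and that it would react fastest with the least stabilised dipole. The forecaster reasoned that a small and mildly donating methyl group would leave the dipole as reactive as it could be and would give the lowest barrier. The forecaster reasoned that the extra carbon of the ethyl group would press against the methyl group on C1 and place that member slightly above methyl. The vinyl group should spread the charge of C9 over a longer chain and make the dipole a weaker donor, and that member should stand clearly above the two alkyl members. The acetyl group should take charge directly from C9 and make a far weaker donor still; the forecaster judged that this member would have the highest barrier.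

The setting, unless another is named: electronic energy, ωB97M-V/def2-TZVP//B3LYP-D3(BJ)/def2-SVP, the gas phase, with a barrier measured from the separated molecules. Each member's transition state is the endo one; the exo paths are not compared here. The barriers come next. The blind forecast that the barriers would rise in the order the methyl member, the ethyl member, the vinyl member and the acetyl member holds as far as the calculation tells them apart: in rising order of the barrier in electronic energy above the separated molecules at ωB97M-V/def2-TZVP//B3LYP-D3(BJ)/def2-SVP in the gas phase: the ethyl member, 1.0 kcal/mol, and the methyl member, 1.3 kcal/mol, and the vinyl member, 1.5 kcal/mol, about the same; the acetyl member, 5.8 kcal/mol. Across the four members the calculation finds a range of 4.8 kcal/mol between the lowest and the highest value of the barrier in electronic energy above the separated molecules at ωB97M-V/def2-TZVP//B3LYP-D3(BJ)/def2-SVP in the gas phase in the series.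

Does the reaction energy change from member to member as well? In the calculation, in rising order of the reaction energy in electronic energy between the separate, relaxed molecules of the two sides at ωB97M-V/def2-TZVP//B3LYP-D3(BJ)/def2-SVP in the gas phase: the methyl member, -72.5 kcal/mol, and the ethyl member, -72.0 kcal/mol, about the same; the vinyl member, -70.0 kcal/mol; the acetyl member, -57.0 kcal/mol.

The next question concerns the transition state. By bond order is meant the Wiberg bond order in the IAO basis, at B3LYP-D3(BJ)/def2-SVP. The transition state is early in all four members. The two new bonds can be taken one at a time. On the side of C9, in rising order of the length of C9-C1 at the transition state: the methyl member, 2.37 Å, and the ethyl member, 2.38 Å, about the same; the vinyl member, 2.43 Å, and the acetyl member, 2.44 Å, about the same. On the side of C5, in rising order of the length of C5-C4 at the transition state: the acetyl member, 2.22 Å; the vinyl member, 2.32 Å; the methyl member, 2.50 Å, and the ethyl member, 2.53 Å, about the same.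

Bond order offers a second view of the same two bonds. C9-C1 stands at 27% of its change in bond order at the transition state of the vinyl member, and C9-C1 stands at 27% of its change in bond order at the transition state of the acetyl member. C9-C1 stands at 26% of its change in bond order at the transition state of the ethyl member, and C9-C1 stands at 28% of its change in bond order at the transition state of the methyl member. Turning to the other new bond, in rising order of the share of its change in bond order that C5-C4 has made at the transition state: the ethyl member, 23%, and the methyl member, 25%, about the same; the vinyl member, 32%; the acetyl member, 38%.

What remains is the balance between the two new bonds within each member. C9-C1 at the transition state of the acetyl member, 2.44 Å, is longer than C5-C4, 2.22 Å. C5-C4 at the transition state of the vinyl member, 2.32 Å, is shorter than C9-C1, 2.43 Å, and C5-C4 and C9-C1 are about equally far along at the transition state of the vinyl member. C9-C1 at the transition state of the ethyl member, 2.38 Å, is shorter than C5-C4, 2.53 Å, and C9-C1 and C5-C4 are about equally far along at the transition state of the ethyl member. C5-C4 at the transition state of the methyl member, 2.50 Å, is longer than C9-C1, 2.37 Å, and C9-C1 and C5-C4 are about equally far along at the transition state of the methyl member.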